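`C[N+:3](C)([C@@H:8](C1CCC1)[CH:9]=[CH2:6])[O-:2]`

Let us start with what sits where on the board. The nitrogen N3 carries two methyl groups and the oxygen O2, and its third carbon is C8. N3 has a formal plus charge and O2 a formal minus charge. C8 bears a cyclobutyl group and one hydrogen, and it is joined to C9 of a vinyl group whose far carbon, C6, is a methylene end. Here is the step as we draw it: `C[N+:3](C)([C@@H:8](C1CCC1)[CH:9]=[CH2:6])[O-:2]>>C[N:3](C)[O:2][CH2:6]/[CH:9]=[CH:8]/C1CCC1`.

As drawn, from left to right, this step is a [2,3]-Meisenheimer rearrangement of an allylic amine oxide.

Reading across the arrow, we see that C6-O2 forms and C8-N3 breaks. C6-C9 drops to a single bond, and C9-C8 rises to a double bond.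

What would we make of this with no computer at hand? The forecaster reasoned that the cyclobutyl group would make C8 secondary. Cleavage of C8-N3 should then be eased, since C8 would take on partial positive character. The forecaster argued that the negative charge on O2 would stay undelocalized and would make that oxygen a strong nucleophile. Such an oxygen should hold the barrier down. For the overall balance, the forecaster pictured a charged amine oxide becoming a neutral product. Trading a terminal alkene for a more substituted internal one should help as well, and the forecaster expected both changes to carry the reaction downhill.

Now we need a scale for the climb. What follows is electronic energy at ωB97M-V/def2-TZVP on geometries from B3LYP-D3(BJ)/def2-SVP in the gas phase, with each barrier counted from the reactant at its lowest located minimum, wherever nothing else is named.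

The calculation finds a barrier that comes to 21.3 kcal/mol above the reactant at its lowest located minimum, in electronic energy at ωB97M-V/def2-TZVP//B3LYP-D3(BJ)/def2-SVP in the gas phase. The blind forecast of 19.0 kcal/mol for the barrier in electronic energy above the reactant at its lowest located minimum at ωB97M-V/def2-TZVP//B3LYP-D3(BJ)/def2-SVP in the gas phase proved 2.3 kcal/mol too low.

From where do we count, though? Taken from another starting point, the same saddle point gives a barrier that comes to 17.9 kcal/mol above the minimum at the reactant end of the path, in electronic energy at ωB97M-V/def2-TZVP//B3LYP-D3(BJ)/def2-SVP in the gas phase.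

Next we keep every geometry as it stands and change only the level. With the saddle point and the minima on both sides kept as optimised at B3LYP-D3(BJ)/def2-SVP, the barrier in electronic energy above the reactant at its lowest located minimum in the gas phase comes to 10.6 kcal/mol at B3LYP-D3(BJ)/def2-SVP, 22.5 kcal/mol at M06-2X/def2-TZVP, 15.6 kcal/mol at PBE0-D3(BJ)/def2-TZVP, 18.9 kcal/mol at ωB97X-D/def2-TZVP and 21.3 kcal/mol at ωB97M-V/def2-TZVP.

Let us take the shifts one at a time. For the first of them, set against B3LYP-D3(BJ)/def2-SVP, PBE0-D3(BJ)/def2-TZVP//B3LYP-D3(BJ)/def2-SVP raises the barrier, counted from the reactant at its lowest located minimum, by 5.0 kcal/mol; both barriers are in electronic energy in the gas phase. Next along the row, set against B3LYP-D3(BJ)/def2-SVP, ωB97X-D/def2-TZVP//B3LYP-D3(BJ)/def2-SVP raises the barrier, counted from the reactant at its lowest located minimum, by 8.3 kcal/mol; both barriers are in electronic energy in the gas phase. And for the last entry, set against B3LYP-D3(BJ)/def2-SVP, M06-2X/def2-TZVP//B3LYP-D3(BJ)/def2-SVP raises the barrier, counted from the reactant at its lowest located minimum, by 11.9 kcal/mol; both barriers are in electronic energy in the gas phase.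

Where does the step lead us? The step ends with a reaction energy that comes to -12.4 kcal/mol between the reactant and the product, each at its lowest located minimum, in electronic energy at ωB97M-V/def2-TZVP//B3LYP-D3(BJ)/def2-SVP in the gas phase. As for the balance of the whole step, the blind forecast of -34.0 kcal/mol for the reaction energy in electronic energy between the reactant and the product, each at its lowest located minimum at ωB97M-V/def2-TZVP//B3LYP-D3(BJ)/def2-SVP in the gas phase proved 21.6 kcal/mol too low. The path itself shows a reaction energy that comes to -15.9 kcal/mol between the minima at the two ends of the path, in electronic energy at ωB97M-V/def2-TZVP//B3LYP-D3(BJ)/def2-SVP in the gas phase. The level of the geometries returns a reaction energy that comes to -20.2 kcal/mol between the minima at the two ends of the path, in electronic energy at B3LYP-D3(BJ)/def2-SVP in the gas phase.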